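The step under discussion is `CCc1cc[c:9]([O:5]/[CH:1]=[N:6]/C)nc1>>CCc1cc[c:9]([N:6](C)[CH:1]=[O:5])nc1`. On the left, O5 links C9 of the pyridine ring to C1, a carbon that carries one hydrogen and a double bond to N6, and N6 bears a methyl group. C9 stands next to the ring nitrogen, and the ethyl group stands on the ring carbon opposite C9. On the right, C9 carries N6, which holds the methyl group and C1, while C1 keeps its hydrogen and has a double bond to O5. At C9 the drawing demands two changes: the C9-N6 bond forms and the C9-O5 bond breaks. O5-C1 rises to a double bond, and C1-N6 drops to a single bond. The pyridine ring passes from O5 to N6, and C1 stays bonded to both. The step drawn here, read from left to right, is a Chapman rearrangement.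

The saddle point of this step and the minima on both sides were optimised at B3LYP-D3(BJ)/def2-SVP, in the gas phase; every other level here is a single point on those geometries. Two matters are open. How high is the barrier at the level of the geometry? And what does each further level give for this saddle point, and how far does that number stand from the first one?

Unless something else is named, barriers are counted from the reactant at its lowest located minimum and given in electronic energy, in the gas phase, at B3LYP-D3(BJ)/def2-SVP. For the saddle point itself, the calculation gives a barrier that comes to 40.7 kcal/mol in electronic energy above the reactant at its lowest located minimum at B3LYP-D3(BJ)/def2-SVP in the gas phase. With the functional kept and the basis set changed, single points on those geometries yield a barrier that comes to 39.8 kcal/mol in electronic energy above the reactant at its lowest located minimum at B3LYP-D3(BJ)/def2-TZVP//B3LYP-D3(BJ)/def2-SVP in the gas phase. With the basis set kept and the functional changed, single points on the same geometries yield a barrier that comes to 41.8 kcal/mol in electronic energy above the reactant at its lowest located minimum at ωB97X-D/def2-SVP//B3LYP-D3(BJ)/def2-SVP in the gas phase.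

The two ends of the path raise a further question: how does the product stand against the reactant? On the optimised minima, the step has a reaction energy that comes to -24.0 kcal/mol in electronic energy between the reactant and the product, each at its lowest located minimum at B3LYP-D3(BJ)/def2-SVP in the gas phase. Single points on those geometries with the changed basis set yield a reaction energy that comes to -22.5 kcal/mol in electronic energy between the reactant and the product, each at its lowest located minimum at B3LYP-D3(BJ)/def2-TZVP//B3LYP-D3(BJ)/def2-SVP in the gas phase. Single points on the same geometries with the changed functional yield a reaction energy that comes to -25.3 kcal/mol in electronic energy between the reactant and the product, each at its lowest located minimum at ωB97X-D/def2-SVP//B3LYP-D3(BJ)/def2-SVP in the gas phase.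

There remain the shifts of the barrier against the level of the geometry. For the change of basis set, going from B3LYP-D3(BJ)/def2-SVP to B3LYP-D3(BJ)/def2-TZVP//B3LYP-D3(BJ)/def2-SVP, in electronic energy in the gas phase, moves the barrier, counted from the reactant at its lowest located minimum, by 0.9 kcal/mol: the two values count as about the same. For the change of functional, going from B3LYP-D3(BJ)/def2-SVP to ωB97X-D/def2-SVP//B3LYP-D3(BJ)/def2-SVP, in electronic energy in the gas phase, raises the barrier, counted from the reactant at its lowest located minimum, by 1.1 kcal/mol.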